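Two new bonds have to be made in `CC[C:4](C)=[N+:2]=[N-:9].CCO[C:5]#[CH:1]>>CCO[C:5]1=[CH:1][N:9]=[N:2][C@:4]1(C)CC`: C4-C5 forms between the diazo carbon and one alkyne carbon, and N9-C1 forms between the terminal nitrogen and the other alkyne carbon. The step drawn here, read from left to right, is a 1,3-dipolar cycloaddition of a diazo compound to an alkyne.

No connection between atoms is lost in this step. C4-N2 drops to a single bond, and C5-C1, a triple bond in the alkyne, is drawn as a double bond in the product. N2-N9 is drawn as a double bond on both sides of the arrow.

The diazo compound is `CC[C:4](C)=[N+:2]=[N-:9]`. Its C4 carries a methyl group and an ethyl group, the latter joined through its methylene end, and C4 is double-bonded to N2. N2 bears the formal positive charge and is double-bonded to N9, which bears the formal negative charge and has no other neighbour. The alkyne is `[CH:1]#[C:5]OCC`. Its C5 carries the ethoxy group through the oxygen atom, and C1 carries a hydrogen atom at the terminal position.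

The product is `CCO[C:5]1=[CH:1][N:9]=[N:2][C@:4]1(C)CC`. Its ring runs from C4 to C5, on to C1, N9 and N2, and back to C4. C4 has four single bonds in this structure, to the methyl group, the ethyl group, N2 and C5, and it is drawn as a stereocentre with one configuration. C5 bears the ethoxy group and stands between C4 and C1. C1 bears its hydrogen atom and is joined to N9. N2 and N9 carry no formal charge as drawn.

At the saddle point the reacting atoms C4, C5, C1, N9 and N2 form a ring of five atoms. The groups on those atoms are the methyl and ethyl groups on C4, the ethoxy group on C5 and the hydrogen atom on C1, while N2 and N9 carry no group at all. Among the reacting carbons, C4 is the one with two carbon groups, C5 the one with an oxygen atom, and C1 the one with hydrogen.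

Energies are electronic, at B3LYP-D3(BJ)/def2-SVP in the gas phase, counted from the complex of the two partners; how far a bond has come means the share made of its change in Wiberg bond order between the path's two ends. The barrier comes to 12.3 kcal/mol, the reaction energy to -60.7 kcal/mol. The saddle point has C4-C5 at 2.23 Å (bond order 0.27) and N9-C1 at 2.44 Å (bond order 0.22). The 233 steps of its class, computed alike, have a median of 27% for how far the two forming bonds have come at the saddle point, and eight of ten lie between 23% and 30%; here it is 23% on the mean: this step lies at the lower edge of that span, within a point of its end. These steps split at their median reaction energy, -44.0 kcal/mol: the more downhill half has its saddle points at a median of 25%, the other half at 28%: in this class the bonds have come less far at the saddle points of the more downhill steps; this step is of the more downhill half. Beside two other classes computed alike, from the most downhill on, each with its median reaction energy and the median of how far the bonds have come at its saddle points: this step's own class, 233 steps: -44.0 kcal/mol, 27%; 2,117 steps of the kind a Claisen-type [3,3]-sigmatropic rearrangement of an allyl vinyl or allyl aryl ether, sulfide or amine: -16.3 kcal/mol, 44%; 509 steps of the kind a Cope rearrangement: -2.0 kcal/mol, 49%. Eight of ten or more of the steps of this step's class keep within 4 points of its median; allow for as much on a next step of the class; less far the more downhill that next step is.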